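`CC(=O)[C@@H:8]1C[N:4]1[CH3:5]>>CC([O-])=[C:8]1C[N+:4]1=[CH2:5].[H][H]`

Of the hydrogen atoms on the N-methyl group and the one on the ring carbon beside the acetyl group, whose charge changes most on the way to the transition state?

As drawn, the reactant `CC(=O)[C@@H:8]1C[N:4]1[CH3:5]` is a three-membered aziridine ring with a methyl group on nitrogen and an acetyl group on a ring carbon. The products are `CC([O-])=[C:8]1C[N+:4]1=[CH2:5]`, drawn with an exocyclic iminium methylene and an enolate oxygen, and dihydrogen, `[H][H]`. C5-H5 breaks, C8-H8 breaks, and H5-H8 forms.

For the dihydrogen and the ring product, at the product end of the path the product molecules lie side by side in one complex.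

The IAO charges on the named atoms, at B3LYP-D3(BJ)/def2-SVP, in e, each at the reactant end of the path, at the transition state and at the product end: N4 -0.26, -0.06, 0.05; C5 -0.27, -0.22, -0.29; H5 0.10, -0.05, -0.01; H8 0.13, 0.00, 0.00; C8 -0.08, -0.05, -0.07.

H5 comes from the methyl group on nitrogen and H8 from the ring carbon that bears the acetyl group; on the way to the transition state H5 and H8 have become more negative by 0.15 e and 0.13 e: the two largest such shifts among the named atoms.

N4 is the ring nitrogen, bonded to the methyl carbon C5 and, within the ring, to C8; the largest shift toward positive charge among the named atoms on the way to the transition state is N4's: 0.20 e.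

By the transition state the larger part of the shift in charge on the named atoms has taken place.

Again reactant end, transition state, product end of the path: the Wiberg orders (IAO basis, at B3LYP-D3(BJ)/def2-SVP) of the bonds that change: H5-H8 0.00, 0.65, 0.99; C5-H5 0.95, 0.28, 0.01; C8-H8 0.93, 0.28, 0.01; C5-N4 1.02, 1.36, 1.52; as drawn, the bond from C8 to the carbonyl carbon also goes from single to double, and the carbon-oxygen bond from double to single.

A synchronicity of 1 would mean that the bonds that form or break (H5-H8, C5-H5 and C8-H8) have all gone through the same share of their change in bond order at the transition state; it is 0.98, and the bonds that only change their order are not counted in it.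

The transition state has a single imaginary frequency of 813i cm-1; of the stretching of the three forming and breaking bonds in that mode C5-H5 makes up the largest share, 48%. N4 sits next to the C5-H5 bond, being joined to C5, and H8 lies on the other side of N4, at the ring carbon C8.

For the departure of H5 and H8 as dihydrogen the calculation gives an 86.7 kcal/mol barrier in electronic energy above the minimum at the reactant end of the path at ωB97M-V/def2-TZVP//B3LYP-D3(BJ)/def2-SVP in the gas phase.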